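Which groups sit on the reacting atoms of `CC(=O)[N-:6]/[N+:9](C)=[N:5]/C.C=CC[CH:8]=[CH2:4]>>C=CC[C@@H:8]1[N:6](C(C)=O)[N:9](C)[N:5](C)[CH2:4]1`?

As drawn, from left to right, this step is a 1,3-dipolar cycloaddition of an azimine to an alkene.

The azimine, `CC(=O)[N-:6]/[N+:9](C)=[N:5]/C`, is an open chain of three nitrogens: N6, N9 and N5. N6 carries the formal negative charge and an acetyl group, whose carbonyl carbon is bonded directly to it. N9, the middle atom, carries the formal positive charge and a methyl group. N5 carries a second methyl group and is joined to N9 by the double bond N5-N9.

What does the alkene bring? The molecule `C=CC[CH:8]=[CH2:4]` is a five-carbon chain with a terminal double bond at each end and one methylene group between them. The reacting double bond is C4-C8. C4 is a methylene end with two hydrogens and no other group. C8 bears one hydrogen and an allyl group, made up of the central methylene and the other double bond. That other double bond takes part in no bond change.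

Which bonds change? Two bonds form: N5-C4 joins the methyl-bearing end of the azimine to the methylene end of the alkene, and N6-C8 joins the acetyl-bearing end to the carbon with the allyl group. In the same step N5-N9 drops to a single bond and C4-C8 drops to a single bond.

What is new in the product? The molecule `C=CC[C@@H:8]1[N:6](C(C)=O)[N:9](C)[N:5](C)[CH2:4]1` holds a five-membered ring of three nitrogens and two carbons, and its formal charges are gone. N6 keeps the acetyl group, N9 and N5 keep their methyl groups, and C8 is a stereocentre bearing the allyl group.

Both barriers are electronic energies in the gas phase, counted from the separated molecules, on geometries from B3LYP-D3(BJ)/def2-SVP. At B3LYP-D3(BJ)/def2-SVP this step's barrier is 4.4 kcal/mol, at ωB97M-V/def2-TZVP 11.8 kcal/mol: a move by +7.4 kcal/mol. In its class, 154 steps computed alike, the same change comes to +7.6 kcal/mol in the median and to between +5.4 kcal/mol and +9.5 kcal/mol in eight of ten: this step lies inside that span. Add the class's median to a barrier at B3LYP-D3(BJ)/def2-SVP: in eight of ten or more of these steps the sum lay within 2.2 kcal/mol of the barrier at ωB97M-V/def2-TZVP; on a next step of the class allow for as much. On this step itself 4.4 kcal/mol with the median added gives 12.0 kcal/mol, 0.2 kcal/mol from the 11.8 kcal/mol at ωB97M-V/def2-TZVP: within that allowance.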